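`C/[CH:8]=[C:7](\C#N)[O:3][B:6](C)C.C[CH:5]=[O:4]`

Ring first. Six atoms, taken in order around: C8, C7, O3, B6, O4, C5. The step as drawn: `C/[CH:8]=[C:7](\C#N)[O:3][B:6](C)C.C[CH:5]=[O:4]>>C[C@@H:8]([C:7](C#N)=[O:3])[C@@H:5](C)[O:4][B:6](C)C`

The step drawn here, read from left to right, is an aldol addition of a boron enolate to an aldehyde over a ring of six in which boron passes from the enolate's oxygen to the aldehyde's.

Reading the two sides against each other, for later me: on the left C8-C7, C7-O3, O3-B6 and O4-C5 are drawn, and the ring has two gaps, one between C8 and C5, one between B6 and O4. C8-C5 forms and B6-O4 forms, while O3-B6 breaks. That makes two bonds formed and one broken. C7-O3 rises to a double bond, C8-C7 drops to a single bond, and O4-C5 drops to a single bond. The cyano group stays on C7, boron keeps its two methyl groups, and C8 and C5 each carry one hydrogen and one methyl group on both sides of the arrow. C8 and C5 are drawn as stereocentres in the product.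

Open questions. How high is this saddle point? Which number deserves the name "the barrier", given that one saddle point can be quoted in several kinds of energy? What does each change of kind do to it? And where does the step end?

Convention for these notes: the level is ωB97M-V/def2-TZVP//B3LYP-D3(BJ)/def2-SVP in the gas phase and the energies are given in electronic energy, unless something else is named; a barrier is counted from the separated molecules. The starting number is the bare one: the calculation gives a barrier in electronic energy above the separated molecules at ωB97M-V/def2-TZVP//B3LYP-D3(BJ)/def2-SVP in the gas phase that comes to 6.4 kcal/mol.

Next kind along is zero-point energy, where the step has a barrier in electronic energy with zero-point energy above the separated molecules at ωB97M-V/def2-TZVP//B3LYP-D3(BJ)/def2-SVP in the gas phase that comes to 9.2 kcal/mol. As a shift, going from electronic energy to electronic energy with zero-point energy at B3LYP-D3(BJ)/def2-SVP in the gas phase raises the barrier, counted from the separated molecules, by 2.8 kcal/mol. Enthalpy is the next rung, and there the saddle point carries a barrier in enthalpy above the separated molecules at ωB97M-V/def2-TZVP//B3LYP-D3(BJ)/def2-SVP in the gas phase that comes to 7.8 kcal/mol. Seen as a correction, going from electronic energy to enthalpy at B3LYP-D3(BJ)/def2-SVP in the gas phase raises the barrier, counted from the separated molecules, by 1.4 kcal/mol.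

The quantity to come now is the one that enters the rate constant: the reversible work of taking the starting molecules up to the saddle point at a given temperature and standard state.

The plain harmonic treatment brings a barrier in free energy (harmonic, 1 atm) above the separated molecules at ωB97M-V/def2-TZVP//B3LYP-D3(BJ)/def2-SVP in the gas phase that comes to 23.8 kcal/mol. The matching shift: going from electronic energy to free energy (harmonic, 1 atm) at B3LYP-D3(BJ)/def2-SVP in the gas phase raises the barrier, counted from the separated molecules, by 17.4 kcal/mol. With the low modes handled differently, the step has a barrier in free energy (low modes after Grimme, 1 atm) above the separated molecules at ωB97M-V/def2-TZVP//B3LYP-D3(BJ)/def2-SVP in the gas phase that comes to 23.5 kcal/mol. The last choice is the standard state. Back with the harmonic treatment, that choice brings a barrier in free energy (harmonic, 1 M) above the separated molecules at ωB97M-V/def2-TZVP//B3LYP-D3(BJ)/def2-SVP in the gas phase that comes to 21.9 kcal/mol. Both choices made at once give a barrier in free energy (low modes after Grimme, 1 M) above the separated molecules at ωB97M-V/def2-TZVP//B3LYP-D3(BJ)/def2-SVP in the gas phase that comes to 21.6 kcal/mol.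

Where does the step lead? The path has a reaction energy in electronic energy between the minima at the two ends of the path at B3LYP-D3(BJ)/def2-SVP in the gas phase that comes to -13.4 kcal/mol. The step has a reaction energy in electronic energy between the minima at the two ends of the path at ωB97M-V/def2-TZVP//B3LYP-D3(BJ)/def2-SVP in the gas phase that comes to -15.4 kcal/mol.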